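Bonds to make and break in `C[C@@:9]1(c2cccc(Cl)c2)[CH:1]=[CH:8][O:2]1>>C/[C:9](c1cccc(Cl)c1)=[CH:1]/[CH:8]=[O:2]`: O2-C9 breaks, O2-C8 rises to a double bond, C1-C9 rises to a double bond, and C8-C1 drops to a single bond.

The step drawn here, read from left to right, is a four-electron ring opening of a 2H-oxete.

The reactant is a neutral four-membered ring built from C9, C1, C8 and O2. C9 is joined to C1, C1 to C8 by the double bond of the ring, C8 to O2, and O2 back to C9. O2 is the one heteroatom in the ring, with single bonds to C8 and C9.

All the substitution sits on C9, the saturated ring carbon. It carries a methyl group and a chlorophenyl group, with the chlorine meta to the point of attachment on the benzene ring. Those two groups, C1 and O2 make four different neighbours, so C9 is a stereocentre, and the reactant is drawn as a single enantiomer. C1 and C8 each bear one hydrogen and nothing else beyond the ring.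

O2-C9 is the one bond on the list that breaks, and it is the link between the oxygen and the substituted carbon. The other three bonds keep their atoms and differ in order alone. Reactant and product are isomers, with no formal charge on either side of the arrow, and each hydrogen stays on its carbon.

The product is an open-chain unsaturated aldehyde. O2 is now a carbonyl oxygen bonded to C8 alone, and C8 is the aldehyde carbon with its hydrogen. C1 and C9 share the new alkene, and C9 is now a trigonal carbon bearing the methyl and chlorophenyl groups. As drawn, the methyl group stands trans to C8 across C1-C9.

Counted from the reactant at its lowest located minimum; in this class one molecule passes through the saddle point; all at B3LYP-D3(BJ)/def2-SVP, geometries and harmonic frequencies too, as an ideal gas at 298.15 K and 1 atm. From electronic to Gibbs free energy a barrier adds three changes: zero-point energy, thermal enthalpy, and entropy times minus the temperature. The barrier goes from 21.9 kcal/mol in electronic energy to 20.0 kcal/mol in free energy: by -1.9 kcal/mol. The entropy term alone comes to -0.2 kcal/mol: a single molecule keeps its translation and nearly all its rotation on the way to the saddle point. In the 212 reactions counted for this class the median correction is -1.9 kcal/mol, four in five from -2.6 kcal/mol to -1.0 kcal/mol; here it lies inside that range. What to try on a further reaction of the class: take off 1.9 kcal/mol, allow a margin of 0.9 kcal/mol; at least four cases in five stayed inside that. 21.9 kcal/mol less 1.9 kcal/mol leaves 20.0 kcal/mol; computed: 20.0 kcal/mol; the gap, 0.0 kcal/mol, lies inside the margin.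

How often such an estimate holds was counted on some computed cases of the class; for further cases it may hold less often.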